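Which bonds change in this reaction, and between which labelled atoms? In `C[C@H:5]([C:4](CC#N)=[O:2])[Si:8](C)(C)C>>C/[CH:5]=[C:4](\CC#N)[O:2][Si:8](C)(C)C`, the molecule on the left carries a trimethylsilyl group and a methyl group on C5, and C5 is bonded to the carbonyl carbon C4. As drawn, from left to right, this step is a 1,3-shift of a silyl group from carbon to oxygen.

The reactant is a ketone. C4 bears the doubly bonded oxygen O2, the carbon C5 and a cyanomethyl group, whose methylene carbon links C4 to the cyano group. None of the bonds in the cyanomethyl group changes. C5 is a stereocentre as drawn, and its four substituents are the methyl group, a hydrogen, the silicon Si8 and C4. Si8 bears three methyl groups, and C5 is its fourth substituent. In the reactant, Si8 and O2 are connected through the two carbons C5 and C4.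

One bond breaks and one forms at silicon: Si8-C5 breaks and Si8-O2 forms. The three methyl groups stay on Si8, which has four substituents on both sides of the arrow. Between C5 and O2, the two bonds of the carbon chain change their order: C5-C4 rises to a double bond, and C4-O2 drops to a single bond.

The product is a silyl enol ether, and its new bonds are the double bond C5-C4 and the single bond Si8-O2. C5 now bears the methyl group, a hydrogen and the double bond to C4. C4 bears the cyanomethyl group and O2, and O2 now links C4 to the trimethylsilyl group.

Both barriers count from the reactant at its lowest located minimum, at B3LYP-D3(BJ)/def2-SVP in the gas phase, with geometries and harmonic frequencies of that level; in this class one molecule passes through the saddle point. The energy that vibrations keep at absolute zero, the zero-point energy, differs between starting point and saddle point: that difference is added. In electronic energy 34.9 kcal/mol, with zero-point energy 33.8 kcal/mol: this reaction's correction comes to -1.1 kcal/mol. Four in five of 135 counted reactions of the class show a correction from -1.2 kcal/mol to -0.8 kcal/mol, median -1.0 kcal/mol. Taking 1.0 kcal/mol off the electronic barrier of each of these reactions gave the one with zero-point energy to within 0.2 kcal/mol in at least four cases in five: the margin to keep. Here: 33.9 kcal/mol with the median correction, 33.8 kcal/mol by the calculation: 0.1 kcal/mol apart, inside the margin.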